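`CCC[C:5]#[C:2][CH2:8][O:3][C:7](OC)=[CH2:9]`

On this board one new bond has to be made, C9-C5, and one old bond has to be broken, O3-C8, and the step that asks for both is `CCC[C:5]#[C:2][CH2:8][O:3][C:7](OC)=[CH2:9]>>CCC[C:5]([CH2:9][C:7](OC)=[O:3])=[C:2]=[CH2:8]`. The step drawn here, read from left to right, is a propargyl Claisen-type [3,3]-sigmatropic rearrangement to an allene.

Let us read the left-hand structure slowly. O3 carries two carbons: C8, a methylene group, and C7. C7 also carries a methoxy group and stands in a double bond to C9, a methylene end. C8 is joined to C2, and C2 stands in a triple bond to C5, which carries the propyl chain. So the atoms run C9, C7, O3, C8, C2, C5 in a line, and the two ends of that line, C9 and C5, are the atoms that have to meet.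

Now the right-hand structure. C5 keeps the propyl chain and now carries C9 as well. C9 is bonded to C7, and C7 is an ester carbon: the methoxy group stays on it and O3 is its carbonyl oxygen. C8, C2 and C5 make up the allene. The drawing asks for changes in other bonds too. C7-O3 rises to a double bond and C9-C7 drops to a single bond. C8-C2 rises to a double bond, and C2-C5 goes from a triple bond to a double bond. At the transition state the reacting atoms form a ring of six atoms.

The structures are on the board; what stays open is energies and distances. For all the numbers to come, unless the sentence names something else, read every energy as electronic energy at B3LYP-D3(BJ)/def2-SVP in the gas phase and every barrier as measured from the minimum at the reactant end of the path. For the bonds, bond orders are Wiberg bond orders in the IAO basis.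

Our eyes go to the new contact C9-C5 and the old bond O3-C8, and the point at 2% of the stretch of the path in which the bonds change has an electronic energy at B3LYP-D3(BJ)/def2-SVP in the gas phase of 10.9 kcal/mol above the minimum at the reactant end of the path, with 2.69 Å for C9-C5 (bond order 0.04), 1.48 Å for O3-C8 (0.86).

Where does the transition state lie? The transition state is reached at 35% of the stretch of the path in which the bonds change.

How high does the path climb to reach it? The calculation gives an 18.5 kcal/mol barrier in electronic energy above the minimum at the reactant end of the path at B3LYP-D3(BJ)/def2-SVP in the gas phase, and right beside it stands a 23.0 kcal/mol barrier in electronic energy above the minimum at the reactant end of the path at ωB97M-V/def2-TZVP//B3LYP-D3(BJ)/def2-SVP in the gas phase.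

Between early and late, where does this transition state stand? At the transition state the two forming and breaking bonds stand, on average, at 34% of their change in bond order; under 40% counts as early and over 60% as late, so it is early; the per cent of the stretch measures something else, the place on the way. Along the path the bonds change in one stage.

We return to C9-C5 and O3-C8, and the point at 96% of the stretch of the path in which the bonds change has an electronic energy at B3LYP-D3(BJ)/def2-SVP in the gas phase of 20.6 kcal/mol below the minimum at the reactant end of the path, with 1.61 Å for C9-C5 (bond order 0.91), 2.33 Å for O3-C8 (0.04). From the point at 96% of that stretch the energy has 19.9 kcal/mol yet to fall to the minimum at the product end of the path. For the step we have a reaction energy of -40.5 kcal/mol in electronic energy between the minima at the two ends of the path at B3LYP-D3(BJ)/def2-SVP in the gas phase.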